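`N#Cc1ccc([N:3]=[N+:4]=[N-:5])cc1.C[C:9]1=[C:2](C)C(=O)OC1=O`

Exam question: state which bonds change when the aryl azide meets the alkene drawn below, where the transition state lies on the path and how high the barrier is.

The ring in which the bonds change holds five atoms, N3, N4 and N5 of the azide and C2 and C9 of the alkene, in the reaction `N#Cc1ccc([N:3]=[N+:4]=[N-:5])cc1.C[C:9]1=[C:2](C)C(=O)OC1=O>>C[C@:9]12C(=O)OC(=O)[C@@:2]1(C)[N:5]=[N:4][N:3]2c1ccc(C#N)cc1`. As drawn, from left to right, this step is a 1,3-dipolar cycloaddition of an azide to an alkene.

The structures come first. The three nitrogens of the azide form a chain, with N4 in the middle bearing the formal positive charge and the terminal atom N5 bearing the formal negative charge. N3 carries the benzene ring, and the cyano group stands para to N3 on that ring. C9 and C2 are joined by the double bond of the alkene. Each of these two carbons bears a methyl group and a carbonyl carbon, and the two carbonyl carbons are linked through one ring oxygen.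

Two bonds form: N3-C9 and N5-C2. C9-C2 drops to a single bond, and N3-N4 drops to a single bond. In the drawn product the three nitrogens and the two carbons make up a new ring, which shares C9 and C2 with the ring of the carbonyl groups. N3 still carries the benzene ring, and C9 and C2 still carry their methyl groups.

Now the path, starting from the reactant end. Unless something else is named, an energy here is an electronic energy at B3LYP-D3(BJ)/def2-SVP in the gas phase and a barrier is counted from the complex of the two partners. Charges are IAO charges and bond orders are Wiberg bond orders in the IAO basis. The atoms to watch are N3 with C9 and N5 with C2. 24% into the stretch of the path in which the bonds change, the electronic energy at B3LYP-D3(BJ)/def2-SVP in the gas phase stands at 19.5 kcal/mol above the complex of the two partners; N3-C9 is 2.31 Å long (bond order 0.15), N5-C2 is 2.30 Å long (0.16).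

Where does the transition state lie? The transition state lies at 48% of the stretch of the path in which the bonds change. How far have the forming bonds changed there? The two forming bonds have made 41% of their change in bond order at the transition state, on average: by that measure (under 40% early, over 60% late) it is central; where it lies on the way, in per cent of the stretch, is another measure. How high is the barrier? The calculation finds a barrier that comes to 24.0 kcal/mol in electronic energy above the complex of the two partners at B3LYP-D3(BJ)/def2-SVP in the gas phase. Beside it stands a barrier that comes to 27.4 kcal/mol in electronic energy above the complex of the two partners at ωB97M-V/def2-TZVP//B3LYP-D3(BJ)/def2-SVP in the gas phase. The path has a single stage.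

Beyond the transition state, the same pairs of atoms are the ones to read, N3 with C9 and N5 with C2. 76% into the stretch of the path in which the bonds change, the electronic energy at B3LYP-D3(BJ)/def2-SVP in the gas phase stands at 14.4 kcal/mol above the complex of the two partners; N3-C9 is 1.83 Å long (bond order 0.66), N5-C2 is 1.71 Å long (0.77). The point at 76% of that stretch is not the path's end: its energy stands 22.4 kcal/mol above the minimum at the product end of the path. Computed for the whole step, the result is a -8.0 kcal/mol reaction energy in electronic energy between the minima at the two ends of the path at B3LYP-D3(BJ)/def2-SVP in the gas phase.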